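Take the two partners as drawn. In `CC(C)(C)C(=O)[CH:6]=[CH2:5]` the double bond C5-C6 has a carbonyl group on C6, and that carbonyl carries a tert-butyl group, while C5 is a methylene end. In `C[C:7](=[O:9])[O:10][OH:2]` O2 carries H2 and is joined to O10; O10 sits on C7, and C7 also has O9 as its carbonyl oxygen.

The step as drawn is `CC(C)(C)C(=O)[CH:6]=[CH2:5].C[C:7](=[O:9])[O:10][OH:2]>>CC(C)(C)C(=O)[C@@H:6]1[CH2:5][O:2]1.C[C:7]([OH:9])=[O:10]`. The step drawn here, read from left to right, is an epoxidation of an alkene by a peracid (the Prilezhaev reaction).

Reading across the arrow, O2 ends up on both alkene carbons: C5-O2 and C6-O2 form, and a three-membered ring closes in the drawn product. The O2-O10 bond breaks. The O2-H2 bond breaks too, and H2-O9 forms. On the peracid side, O10-C7 rises to a double bond and C7-O9 drops to a single bond, and on the alkene side C5-C6 drops to a single bond.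

The saddle point and the minima on both sides were optimised at B3LYP-D3(BJ)/def2-SVP in the gas phase. The saddle point has the s-cis shape: the oxygen of the carbonyl group on C6 stands on the same side of its bond to C6 as C5-C6. Every other level here is a single-point energy on those structures. What does each of those levels do to the barrier? How high is the barrier at each one? And what energy lies between the two sides of the step?

What follows is electronic energy at B3LYP-D3(BJ)/def2-SVP in the gas phase, with each barrier counted from the separated molecules, wherever nothing else is named.

Begin with the level that keeps the name of the method and has another basis set: set against B3LYP-D3(BJ)/def2-SVP, B3LYP-D3(BJ)/6-31G(d)//B3LYP-D3(BJ)/def2-SVP lowers the barrier, counted from the separated molecules, by 1.2 kcal/mol; both barriers are in electronic energy in the gas phase. The next two levels share one functional and have different basis sets. For the first of this pair, set against B3LYP-D3(BJ)/def2-SVP, M06-2X/6-311+G(d,p)//B3LYP-D3(BJ)/def2-SVP raises the barrier, counted from the separated molecules, by 14.2 kcal/mol; both barriers are in electronic energy in the gas phase. For the second, set against B3LYP-D3(BJ)/def2-SVP, M06-2X/def2-TZVP//B3LYP-D3(BJ)/def2-SVP raises the barrier, counted from the separated molecules, by 16.2 kcal/mol; both barriers are in electronic energy in the gas phase. Two levels remain, each with a functional of its own. With the first of them, set against B3LYP-D3(BJ)/def2-SVP, PBE0-D3(BJ)/def2-TZVP//B3LYP-D3(BJ)/def2-SVP raises the barrier, counted from the separated molecules, by 5.6 kcal/mol; both barriers are in electronic energy in the gas phase. With the last, set against B3LYP-D3(BJ)/def2-SVP, ωB97X-D/def2-TZVP//B3LYP-D3(BJ)/def2-SVP raises the barrier, counted from the separated molecules, by 12.2 kcal/mol; both barriers are in electronic energy in the gas phase.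

How high is the saddle point, then, at each of these, taken in the same order? In the calculation, the barrier in electronic energy above the separated molecules in the gas phase, always with the saddle point and the minima on both sides as optimised at B3LYP-D3(BJ)/def2-SVP, comes to 13.4 kcal/mol at B3LYP-D3(BJ)/def2-SVP, 12.2 kcal/mol at B3LYP-D3(BJ)/6-31G(d), 27.6 kcal/mol at M06-2X/6-311+G(d,p), 29.6 kcal/mol at M06-2X/def2-TZVP, 19.0 kcal/mol at PBE0-D3(BJ)/def2-TZVP and 25.6 kcal/mol at ωB97X-D/def2-TZVP.

What energy separates the two sides of the step? The level of the structures gives a reaction energy that comes to -45.0 kcal/mol in electronic energy between the separate, relaxed molecules of the two sides at B3LYP-D3(BJ)/def2-SVP in the gas phase. Beside it stands a reaction energy that comes to -43.3 kcal/mol in electronic energy between the separate, relaxed molecules of the two sides at B3LYP-D3(BJ)/6-31G(d)//B3LYP-D3(BJ)/def2-SVP in the gas phase. The pair with one functional carries a reaction energy that comes to -52.6 kcal/mol in electronic energy between the separate, relaxed molecules of the two sides at M06-2X/6-311+G(d,p)//B3LYP-D3(BJ)/def2-SVP in the gas phase and a reaction energy that comes to -50.8 kcal/mol in electronic energy between the separate, relaxed molecules of the two sides at M06-2X/def2-TZVP//B3LYP-D3(BJ)/def2-SVP in the gas phase. The remaining two levels carry a reaction energy that comes to -47.7 kcal/mol in electronic energy between the separate, relaxed molecules of the two sides at PBE0-D3(BJ)/def2-TZVP//B3LYP-D3(BJ)/def2-SVP in the gas phase and a reaction energy that comes to -48.1 kcal/mol in electronic energy between the separate, relaxed molecules of the two sides at ωB97X-D/def2-TZVP//B3LYP-D3(BJ)/def2-SVP in the gas phase.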